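`Fc1cccc(/[CH:3]=[CH:8]/[CH2:1][O:4][CH:6]=[CH2:9])c1`

C9-C3 forms and O4-C1 breaks in the reaction `Fc1cccc(/[CH:3]=[CH:8]/[CH2:1][O:4][CH:6]=[CH2:9])c1>>Fc1cccc([C@H:3]([CH2:9][CH:6]=[O:4])[CH:8]=[CH2:1])c1`. The step drawn here, read from left to right, is a Claisen-type [3,3]-sigmatropic rearrangement of an allyl vinyl or allyl aryl ether, sulfide or amine. The starting material `[CH2:9]=[CH:6][O:4][CH2:1]/[CH:8]=[CH:3]/c1cccc(F)c1` is an ether: O4 joins C1, the methylene carbon of an allyl chain, to C6, the inner carbon of a vinyl group whose end is the methylene carbon C9. In the allyl chain C1 is bonded to C8, and C8-C3 is the double bond, drawn E. C3 carries one hydrogen and a phenyl ring with fluorine meta to the point of attachment. The product `[CH2:1]=[CH:8][C@@H:3]([CH2:9][CH:6]=[O:4])c1cccc(F)c1` is an aldehyde with a terminal alkene. The new bond joins C9, the vinyl end, to C3, the aryl-bearing carbon. C6-O4 rises to a double bond, which makes C6 the aldehyde carbon. C9-C6 drops to a single bond, leaving C9 a methylene between C6 and C3. C1-C8 rises to a double bond and C8-C3 drops to a single bond, and C1 is then the methylene end of a vinyl group on C3. In the product C3 carries four different groups, hydrogen, the fluorophenyl ring, C9 and C8, and it is drawn as one enantiomer. A solvent model enters by single points alone, on the geometries optimised in the gas phase; every barrier here is an electronic energy at B3LYP-D3(BJ)/def2-SVP; a barrier is counted from the reactant at its lowest located minimum. The barrier of this step is 28.5 kcal/mol in the gas phase, 27.1 kcal/mol in a conductor-like polarizable continuum model of acetonitrile, and the shift is -1.4 kcal/mol. Across the 2,229 steps counted in this class, the barrier shifts by a median of -1.2 kcal/mol, in eight of ten steps by -2.1 kcal/mol to -0.2 kcal/mol; this step, itself counted, lies within that span. With a further step of the class in view, its barrier in the gas phase less 1.2 kcal/mol stands for the one in the conductor-like model of acetonitrile, plus or minus 1.0 kcal/mol, the farthest that the span runs from its median; the margin is as wide as the shift scatters in the class and says nothing of a model's accuracy; more than half of the median shift is margin here (1.0 kcal/mol of 1.2 kcal/mol): the direction carries to a further step, the size much less so. With this step's own numbers the rule reads 28.5 kcal/mol less 1.2 kcal/mol, or 27.3 kcal/mol; in the conductor-like model of acetonitrile the calculation finds 27.1 kcal/mol, so that 0.2 kcal/mol lies between the two, inside the margin; with nothing taken off the gap would be 1.4 kcal/mol.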